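`CS/[CH:5]=[CH:7]/[CH:9]=[CH2:3].CCC[CH:6]=[O:4]`

The ring to look at has six atoms, C3, C9, C7, C5, O4 and C6, and every bond change of this step lies inside it: `CS/[CH:5]=[CH:7]/[CH:9]=[CH2:3].CCC[CH:6]=[O:4]>>CCC[C@@H:6]1[CH2:3][CH:9]=[CH:7][C@H:5](SC)[O:4]1`. C3 is the methylene end of the four-carbon chain. C5 is the other end and carries the methylthio group. C6 is the aldehyde carbon with the propyl chain, and O4 is its oxygen. Two new bonds close the ring: C3-C6 forms, and C5-O4 forms. C3-C9, C7-C5 and C6-O4 each drop to a single bond, and C9-C7 rises to a double bond. The step drawn here, read from left to right, is a hetero-Diels-Alder reaction of a diene with a heterodienophile. The saddle point between the two ends is endo, with propyl as the reference group.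

Questions for later me: how high is this one saddle point, and how far does that number move when the kind of energy, the level or the medium changes? Which number am I quoting when I write "the barrier"?

Convention for these notes: unless something else is named, an energy here is an electronic energy at ωB97M-V/def2-TZVP on geometries from B3LYP-D3(BJ)/def2-SVP in the gas phase and a barrier is counted from the separated molecules. On that footing the calculation gives a 21.8 kcal/mol barrier above the separated molecules, in electronic energy at ωB97M-V/def2-TZVP//B3LYP-D3(BJ)/def2-SVP in the gas phase.

Now the kinds of energy, one at a time. With zero-point energy counted, the saddle point stands at a 24.2 kcal/mol barrier above the separated molecules, in electronic energy with zero-point energy at ωB97M-V/def2-TZVP//B3LYP-D3(BJ)/def2-SVP in the gas phase. Enthalpy comes next, with a 23.1 kcal/mol barrier above the separated molecules, in enthalpy at ωB97M-V/def2-TZVP//B3LYP-D3(BJ)/def2-SVP in the gas phase. The step to free energy brings a 38.2 kcal/mol barrier above the separated molecules, in free energy (harmonic, 1 atm) at ωB97M-V/def2-TZVP//B3LYP-D3(BJ)/def2-SVP in the gas phase. A different treatment of the low modes leaves a 38.4 kcal/mol barrier above the separated molecules, in free energy (low modes after Grimme, 1 atm) at ωB97M-V/def2-TZVP//B3LYP-D3(BJ)/def2-SVP in the gas phase. The standard state of a dissolved species is the reference concentration at which its free energy is quoted. Switching the reference gives a 36.3 kcal/mol barrier above the separated molecules, in free energy (harmonic, 1 M) at ωB97M-V/def2-TZVP//B3LYP-D3(BJ)/def2-SVP in the gas phase. The Grimme treatment on that same reference gives a 36.5 kcal/mol barrier above the separated molecules, in free energy (low modes after Grimme, 1 M) at ωB97M-V/def2-TZVP//B3LYP-D3(BJ)/def2-SVP in the gas phase. For the level the geometries come from, the barrier, counted from the separated molecules, rises by 14.5 kcal/mol when free energy (harmonic, 1 M) takes the place of electronic energy at B3LYP-D3(BJ)/def2-SVP in the gas phase.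

Next I keep the geometries and change only the method. One set of structures, the saddle point and the minima on both sides as optimised at B3LYP-D3(BJ)/def2-SVP, gives a barrier in electronic energy above the separated molecules in the gas phase of 16.9 kcal/mol at B3LYP-D3(BJ)/def2-SVP, 24.1 kcal/mol at B3LYP/6-31G(d), 19.4 kcal/mol at M06-2X/6-31G(d) and 21.8 kcal/mol at ωB97M-V/def2-TZVP. Against the geometry's own level, from B3LYP-D3(BJ)/def2-SVP to B3LYP/6-31G(d)//B3LYP-D3(BJ)/def2-SVP the barrier, counted from the separated molecules, rises by 7.2 kcal/mol; both barriers are in electronic energy in the gas phase. On the same footing, from B3LYP-D3(BJ)/def2-SVP to M06-2X/6-31G(d)//B3LYP-D3(BJ)/def2-SVP the barrier, counted from the separated molecules, rises by 2.5 kcal/mol; both barriers are in electronic energy in the gas phase.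

Solvent goes last, with two continuum treatments for each of two solvents. The barrier, counted from the separated molecules, rises by 2.0 kcal/mol on the way from the gas phase into a conductor-like polarizable continuum model of acetonitrile, at B3LYP-D3(BJ)/def2-SVP, in electronic energy, and the barrier, counted from the separated molecules, rises by 1.9 kcal/mol on the way from the gas phase into the SMD (solvation model based on density) continuum model of acetonitrile, at B3LYP-D3(BJ)/def2-SVP, in electronic energy. The second solvent gets the same pair of treatments: the barrier, counted from the separated molecules, rises by 1.1 kcal/mol on the way from the gas phase into a conductor-like polarizable continuum model of toluene, at B3LYP-D3(BJ)/def2-SVP, in electronic energy, and the barrier, counted from the separated molecules, rises by 1.2 kcal/mol on the way from the gas phase into the SMD (solvation model based on density) continuum model of toluene, at B3LYP-D3(BJ)/def2-SVP, in electronic energy.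

Where does the step lead once the ring is closed? The step ends with a reaction energy of -24.0 kcal/mol between the minima at the two ends of the path, in electronic energy at ωB97M-V/def2-TZVP//B3LYP-D3(BJ)/def2-SVP in the gas phase. It also carries a reaction energy of -21.4 kcal/mol between the minima at the two ends of the path, in electronic energy at B3LYP-D3(BJ)/def2-SVP in the gas phase.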